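Notes to self, starting at the reactant end where nothing has changed yet. The two partners are `[O-:2][NH+:7]=[CH2:6]` and `O=[CH:3]O`. In the nitrogen partner, O2 carries the negative formal charge, N7 the positive one, and N7 is drawn with a double bond to the methylene carbon C6. In the acid partner, C3 is the carbonyl carbon; it holds a hydroxyl group, the carbonyl oxygen and the hydrogen H3. The product is `O=[C:3](O)[O:2][NH:7][CH3:6]`.

Reading the drawn structures against each other gives the bond list. C6-H3 forms, which turns the methylene end into a methyl group. C3-O2 forms, which ties the two partners into one chain. C3-H3 breaks. C6-N7 drops to a single bond. The formal charges on O2 and N7 are gone in the product. Counting the reacting atoms round, C3, H3, C6, N7 and O2 make a ring of five atoms at the transition state. So the hydrogen goes from one carbon to another while the oxygen end of the same three-atom unit attaches to the carbon that gives the hydrogen up.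

Questions to carry along the path. Where in the stretch of bond changes does the transition state lie? How high is the climb? Where does H3 stand between its two carbons at the top, and how long is the new carbon-oxygen contact there? Does the path show any stop on the way?

Conventions for everything below: bond orders are Wiberg bond orders in the IAO basis, and energies are given in electronic energy at B3LYP-D3(BJ)/def2-SVP in the gas phase, unless something else is named, and a barrier is counted from the complex of the two partners.

On the overall shape, the path has a single stage. For the position of the top, the transition state comes at 44% of the stretch of the path in which the bonds change, and judged by how far the bond changes have come, the transition state is central.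

At that point the thing to look at is H3 and its distances to C6 and C3, and beside it the gap between C3 and O2. The calculation gives that at 44% of the stretch of the path in which the bonds change the electronic energy at B3LYP-D3(BJ)/def2-SVP in the gas phase is 45.1 kcal/mol above the complex of the two partners, with C6-H3 at 1.39 Å (bond order 0.47), C3-O2 at 1.98 Å (0.37), C3-H3 at 1.39 Å (0.45).

The climb of the path itself is a barrier of 45.1 kcal/mol in electronic energy above the complex of the two partners at B3LYP-D3(BJ)/def2-SVP in the gas phase. On the same geometries the calculation also gives a barrier of 46.9 kcal/mol in electronic energy above the complex of the two partners at ωB97M-V/def2-TZVP//B3LYP-D3(BJ)/def2-SVP in the gas phase.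

For each of the three drawn bond changes there is a midpoint to note. C6-H3 reaches half of its change at 44% of the stretch of the path in which the bonds change. C3-H3 reaches half of its change at 44% of that stretch. C3-O2 reaches half of its change at 54% of that stretch.

What remains is the product end of the stretch. There the things to check are whether H3 has the length of an ordinary bond to C6, what is left between H3 and C3, and how long the link from O2 to C3 has become. The calculation gives that at 100% of the stretch of the path in which the bonds change the electronic energy at B3LYP-D3(BJ)/def2-SVP in the gas phase is 3.6 kcal/mol above the complex of the two partners, with C6-H3 at 1.10 Å (bond order 0.94), C3-O2 at 1.52 Å (0.86), C3-H3 at 2.30 Å (0.01).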